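Read the structures before trusting anything else: `Fc1cccc(c1)-c1[c:8]c(OC[CH:6]=[CH2:5])c(nc1)C(NCC(=O)O)=O>>O=C(c1c2[c:8]([CH2:5][CH:6]CO2)c(-c2cc(ccc2)F)cn1)NCC(O)=O`. C8 is a carbon of the pyridine ring that carries no hydrogen as drawn. One neighbour of C8 bears the fluorophenyl group, and the other bears the oxygen of the allyl group. The amide side chain, which finishes in a carboxylic acid, sits on the next ring carbon beyond that oxygen-bearing carbon. The oxygen is joined through a methylene group to C6, the inner carbon of the double bond, and C5 is the terminal methylene carbon.

The change drawn is a closure of a six-membered ring by an aryl radical at an allyl group. What must change? The new bond C5-C8 forms, and C5-C6 drops to a single bond. Nothing is drawn as breaking. In the product, C6 carries the open valence.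

A drawing holds no lengths, and two questions remain open. How close are C5 and C8 at the transition state, and how much has the double bond stretched there? The computed structure shows C5-C8 measuring 2.32 Å at the transition state, beside C5-C6 at 1.35 Å at the saddle point. Those figures mean nothing without references. For the double bond, the reference is a C5-C6 distance of 1.32 Å at the reactant end of the path. The ring-closed structure supplies a C5-C8 distance of 1.51 Å at the path's product end, alongside a C5-C6 distance of 1.49 Å at the product end.

Geometry says nothing about energy, so what is the barrier, and where does the step finish? Energies need a stated footing: gas-phase electronic energy is meant, counted from the path's first minimum. A neural network potential named OrbMol v2 yielded both energies and geometries. The closure of the ring faces a 6.2 kcal/mol barrier. The step finishes with a reaction energy of -37.0 kcal/mol, from one end of the path to the other. One initial conformer lies behind the barrier. The potential aims to copy ωB97M-V with def2-TZVPD.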